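`C[CH:6]([C:5](=O)ON[CH:1]=[O:3])[NH2:8]`

Making C5-C1 and O3-H8 and breaking C6-C5 and N8-H8 is the work of this step: `C[CH:6]([C:5](=O)ON[CH:1]=[O:3])[NH2:8]>>[H]/[N:8]=[CH:6]\C.O=[C:5]1ON[CH:1]1[OH:3]`. In this step a carbon-carbon bond forms, a hydrogen-oxygen bond forms, a carbon-carbon bond breaks, a hydrogen-nitrogen bond breaks, a carbon-nitrogen single bond becomes a double bond and a carbon-oxygen double bond becomes a single bond; the steps of its class, steps that start from one molecule, taken from a public data set and computed anew, all share this pattern of bonds between the same elements. The class takes in which changing bonds share an atom and leaves out all else in a structure; in size the members go up to 10 non-hydrogen atoms.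

The starting material is one open chain. C6 bears a methyl group, a hydrogen and an amino group, whose nitrogen is N8, and H8 is one of the two hydrogens on N8. C6 is also joined to C5, the carbonyl carbon of an ester. The single-bonded oxygen of that ester leads to a nitrogen with one hydrogen, and this nitrogen carries a formyl group, with C1 as its carbon and O3 as its oxygen. Along the chain, C5 and C1 stand three bonds apart, through that oxygen and that nitrogen. At the saddle point the reacting atoms C6, C5, C1, O3, H8 and N8 form a ring of six atoms. C6-N8 rises to a double bond, and C1-O3 drops to a single bond. One molecule gives two. One product is the imine `[H]/[N:8]=[CH:6]\C`, with N8 now bearing a single hydrogen. The other is `O=[C:5]1ON[CH:1]1[OH:3]`, where C5-C1 closes a four-membered ring of C5, C1, the nitrogen and the oxygen. In it C1 bears a hydrogen and a hydroxyl group made of O3 and the former H8, and C5 is bonded to C1 in place of C6.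

Measured from the minimum at the reactant end of the path, the two barriers share one level, B3LYP-D3(BJ)/def2-SVP, which also gave geometries and harmonic frequencies; the gas counts as ideal, 1 atm, 298.15 K; in this class one molecule passes through the saddle point. Three terms lead from the electronic barrier to the free energy of activation: zero-point energy, thermal enthalpy, and minus the temperature times the entropy, each as a change. This step's barrier goes from 60.0 kcal/mol in electronic energy to 58.5 kcal/mol in free energy: by -1.5 kcal/mol. 53 steps of the class are counted: their median correction is -2.5 kcal/mol, and four of five run from -3.8 kcal/mol to -1.2 kcal/mol; this step's correction lies inside that range. For a further step of the class: its electronic barrier less 2.5 kcal/mol, margin 1.3 kcal/mol: enough in at least four of five counted steps. On this step the rule predicts 57.5 kcal/mol, the calculation finds 58.5 kcal/mol, 1.0 kcal/mol away, inside the margin.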